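Let us draw the propyl member on the board: `C/[CH:4]=[CH:8]/[CH:5]=[CH2:7].CCC[CH:9]=[O:3]>>CCC[C@H:9]1[C@H:4](C)[CH:8]=[CH:5][CH2:7][O:3]1`. The aldehyde carbon C9 carries the propyl group, and C4 of the diene carries a methyl group. At the other end of the diene sits C7, a bare methylene end, and O3 is the carbonyl oxygen on C9. Every member of our series pairs the same diene, `[CH2:7]=[CH:5]/[CH:8]=[CH:4]/C`, with a different aldehyde. Two bonds form in each, C4-C9 and C7-O3, and the reacting atoms make a ring of six atoms at the transition state. In the drawn product C8-C5 rises to a double bond, while C4-C8, C5-C7 and C9-O3 each drop to a single bond.

What changes from member to member is the group on C9, so the variation sits directly on a reacting atom. We write the aldehydes out in a row. The propyl member has `CCCC=O`, and the 1,3-dioxolan-2-yl member has `O=CC1OCCO1`. The difluoromethyl member has `O=CC(F)F`, the oxazol-2-yl member has `O=Cc1ncco1`, and the dimethoxymethyl member has `COC(C=O)OC`.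

How do we sort them as drawn? Four of the groups join C9 through a saturated carbon. On that carbon the 1,3-dioxolan-2-yl and dimethoxymethyl groups both bear two oxygens, tied into a five-membered ring in the one and left as two open methoxy arms in the other. The difluoromethyl group bears two fluorines there, and the propyl group continues as a plain chain of carbons. The oxazol-2-yl group stands apart: it joins C9 through a ring carbon that lies between the ring oxygen and the ring nitrogen, in a five-membered ring with double bonds.

What would one predict with no calculation at hand? The forecaster reasoned that the barrier would be governed by how electron-poor C9 would be. It reasoned that the difluoromethyl group would act as the strongest acceptor and give the lowest barrier. The forecaster expected that the oxazol-2-yl group would come next, as an electron-poor ring conjugated with the carbonyl. The two groups with oxygens should withdraw more weakly than fluorine and sit in the middle. The forecaster judged that the compact 1,3-dioxolan-2-yl member would lie slightly below the dimethoxymethyl member. The propyl group should donate to the carbonyl and give the highest barrier.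

Before any energy enters, we agree on how to read it: unless the sentence names something else, read every energy as electronic energy at ωB97M-V/def2-TZVP on geometries from B3LYP-D3(BJ)/def2-SVP in the gas phase and every barrier as measured from the separated molecules. Each member's transition state is the exo one; the endo paths are not compared here.

Now the barriers of the five members. The blind forecast that the barriers would rise in the order the difluoromethyl member, the oxazol-2-yl member, the 1,3-dioxolan-2-yl member, the dimethoxymethyl member and the propyl member does not hold: in rising order of the barrier in electronic energy above the separated molecules at ωB97M-V/def2-TZVP//B3LYP-D3(BJ)/def2-SVP in the gas phase: the 1,3-dioxolan-2-yl member, 21.5 kcal/mol, and the difluoromethyl member, 22.4 kcal/mol, about the same; the oxazol-2-yl member, 23.7 kcal/mol, and the dimethoxymethyl member, 24.6 kcal/mol, about the same; the propyl member, 29.4 kcal/mol. Across the series the climb spans a range of 7.9 kcal/mol between the lowest and the highest value of the barrier in electronic energy above the separated molecules at ωB97M-V/def2-TZVP//B3LYP-D3(BJ)/def2-SVP in the gas phase in the series. Beside it stands a range of 9.9 kcal/mol between the lowest and the highest value of the barrier in electronic energy above the separated molecules at B3LYP-D3(BJ)/def2-SVP in the gas phase in the series.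

Now the reaction energies. In rising order of the reaction energy in electronic energy between the separate, relaxed molecules of the two sides at ωB97M-V/def2-TZVP//B3LYP-D3(BJ)/def2-SVP in the gas phase: the difluoromethyl member, -31.8 kcal/mol; the 1,3-dioxolan-2-yl member, -30.4 kcal/mol; the dimethoxymethyl member, -28.7 kcal/mol; the oxazol-2-yl member, -26.6 kcal/mol; the propyl member, -25.0 kcal/mol.

Does the reaction energy go along with the barrier here?

Among the five members, in every pair that differs in both, the lower barrier in electronic energy above the separated molecules at ωB97M-V/def2-TZVP//B3LYP-D3(BJ)/def2-SVP in the gas phase goes with the lower reaction energy between the separate, relaxed molecules of the two sides.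

Next we look at the two new bonds in the optimised structures. In rising order of the length of C4-C9 at the transition state: the 1,3-dioxolan-2-yl member, 2.10 Å, and the dimethoxymethyl member, 2.10 Å, and the difluoromethyl member, 2.12 Å, and the propyl member, 2.12 Å, about the same; the oxazol-2-yl member, 2.19 Å. For the oxygen end of the ring, the propyl and two neighbouring members show C7-O3 measuring 1.97 Å at the transition state of the propyl member, C7-O3 measuring 2.01 Å at the transition state of the 1,3-dioxolan-2-yl member and C7-O3 measuring 2.03 Å at the transition state of the difluoromethyl member. The remaining two members show C7-O3 measuring 1.90 Å at the transition state of the oxazol-2-yl member and C7-O3 measuring 2.00 Å at the transition state of the dimethoxymethyl member.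

Does the C7-O3 distance at the transition state go along with the barrier?

Among the five members, in four of the five pairs that differ in both, the lower barrier in electronic energy above the separated molecules at ωB97M-V/def2-TZVP//B3LYP-D3(BJ)/def2-SVP in the gas phase goes with the longer C7-O3 distance at the transition state, in the other one with the shorter; in three further pairs the barrier differs though that distance does not.

Now for the charges on the old carbonyl. Here charges are IAO charges and bond orders are Wiberg bond orders in the IAO basis, at B3LYP-D3(BJ)/def2-SVP. In rising order of the charge on C9 at the transition state: the difluoromethyl member, 0.10 e, and the 1,3-dioxolan-2-yl member, 0.11 e, and the oxazol-2-yl member, 0.11 e, and the dimethoxymethyl member, 0.12 e, about the same; the propyl member, 0.15 e. On the oxygen of that carbonyl we find O3 with a charge of -0.43 e at the transition state of the propyl member, O3 with a charge of -0.44 e at the transition state of the 1,3-dioxolan-2-yl member and O3 with a charge of -0.42 e at the transition state of the difluoromethyl member. The last two members have O3 with a charge of -0.40 e at the transition state of the oxazol-2-yl member and O3 with a charge of -0.44 e at the transition state of the dimethoxymethyl member.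

We close the board by placing each saddle point on its path. The transition state of the propyl member is central, and the transition state of the 1,3-dioxolan-2-yl member is central. The transition state of the oxazol-2-yl member is central, and the transition state of the dimethoxymethyl member is central. The transition state of the difluoromethyl member is early.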